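I read the drawing: `CO/[C:2](=[CH:4]/[CH:7]=[N:3]/C)[CH3:5]>>CO[C:2](/[CH:4]=[CH:7]\[NH:3]C)=[CH2:5]`.

On the left, C2 carries a methoxy group and the methyl carbon C5, and C2 shares a double bond with C4. C4 has one hydrogen and joins C7. C7 has one hydrogen and shares a double bond with N3. N3 carries a methyl group of its own and no hydrogen. H5 is one of the three hydrogens on C5. Read in a row, the chain runs C5, C2, C4, C7, N3. C5 and N3 sit at its two ends.

On the right, C5 has lost H5 and shares a double bond with C2. C4 and C7 now share a double bond. N3 holds the former H5, and its methyl group stays. The methoxy group stays on C2.

As drawn, from left to right, this step is a [1,5] sigmatropic shift of hydrogen from a methyl group, cis to the imine carbon and facing the lone pair of nitrogen, to the nitrogen of a 1-azadiene, giving a dienamine.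

I write down the changes. H5-C5 breaks. H5-N3 forms. C5-C2 rises to a double bond. C4-C7 rises to a double bond. C2-C4 drops to a single bond. C7-N3 drops to a single bond. H5 travels from one end of the chain to the other. No other atom changes its partner. The drawing tells me this much and no energy.

The atom to watch is H5, between C5 and N3. I need my conventions now. Unless something else is named, barriers are counted from the minimum at the reactant end of the path and given in electronic energy, in the gas phase, at B3LYP-D3(BJ)/def2-SVP. By bond order is meant the Wiberg bond order in the IAO basis. The path runs in one stage.

Now I go along the path from the reactant end. I look at H5 and its two neighbours, C5 and N3. 25% of the way along the stretch of the path in which the bonds change, the electronic energy at B3LYP-D3(BJ)/def2-SVP in the gas phase lies 13.4 kcal/mol above the minimum at the reactant end of the path; H5-N3 measures 1.70 Å (bond order 0.12), H5-C5 measures 1.12 Å (0.80).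

I stay with H5. Where does the transition state lie? The transition state is reached at 49% of the stretch of the path in which the bonds change. How high is it? The calculation gives a barrier of 25.4 kcal/mol at B3LYP-D3(BJ)/def2-SVP in the gas phase, in electronic energy, above the minimum at the reactant end of the path. Beside it stands a barrier of 28.9 kcal/mol at ωB97M-V/def2-TZVP//B3LYP-D3(BJ)/def2-SVP in the gas phase, in electronic energy, above the minimum at the reactant end of the path. How far have the bond changes come at that point? Judged by how far the bond changes have come at the transition state, 54% on average (under 40% early, over 60% late), the transition state is central; the per cent of the stretch says where it lies on the way, which is another measure.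

I look again at H5, C5 and N3. 73% of the way along the stretch of the path in which the bonds change, the electronic energy at B3LYP-D3(BJ)/def2-SVP in the gas phase lies 17.4 kcal/mol above the minimum at the reactant end of the path; H5-N3 measures 1.04 Å (bond order 0.77), H5-C5 measures 1.77 Å (0.11). The point at 73% of that stretch is not the path's end: its energy stands 9.2 kcal/mol above the minimum at the product end of the path. The step has an 8.2 kcal/mol reaction energy at B3LYP-D3(BJ)/def2-SVP in the gas phase, in electronic energy, between the minima at the two ends of the path.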